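`[BH3-:9][NH3+:6].c1cncc([C:1](C2CC2)=[O:7])c1>>[BH2:9][NH2:6].c1cncc([C@H:1](C2CC2)[OH:7])c1`

`[BH3-:9][NH3+:6].C1COC([C:1](C2CC2)=[O:7])O1>>[BH2:9][NH2:6].C1COC([C@@H:1](C2CC2)[OH:7])O1`

The pair shown is made of two reactions of a single class: from left to right as drawn, a transfer of two hydrogens from an amine borane to a carbonyl group each time.

In both the 3-pyridyl member and the 1,3-dioxolan-2-yl member, the left-hand side holds the same amine borane, in which N6 bears H6 and B9 bears H9, and a ketone whose carbonyl carbon C1 carries a cyclopropyl ring. The right-hand side of each holds a neutral molecule of boron and nitrogen, with two hydrogens on B9 and two on N6, and a secondary alcohol. The formal negative charge on B9 and the formal positive charge on N6 are gone there. Two bonds are new on the right-hand side, H6-O7 and H9-C1, and two are gone, H6-N6 and B9-H9. C1-O7, drawn double on the left-hand side, drops to a single bond. The one group that is changed is the second substituent on C1, an atom whose bonds change, and it stands on C1 on both sides. In the 3-pyridyl member it is a six-membered ring with one nitrogen, joined to C1 through a ring carbon, with one ring carbon between that carbon and the ring nitrogen. In the 1,3-dioxolan-2-yl member it is a five-membered ring with two oxygens, joined to C1 through the ring carbon that bears both oxygens.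

The level B3LYP-D3(BJ)/def2-SVP and the gas phase are common to the four reaction energies; a difference of 1.0 kcal/mol or less is too close to call; above that, the lower reaction energy is the more negative or less positive one; a reaction energy is, for both members, the difference between the separate, relaxed molecules of the two sides, left-hand side subtracted from right-hand side; the structures of reactants and products were optimised once, at B3LYP-D3(BJ)/def2-SVP, and their harmonic frequencies come from that level too; the zero-point-corrected energy of a molecule is its electronic energy together with what its harmonic vibrations hold at absolute zero.

In electronic energy the reaction energy of the 3-pyridyl member is -13.4 kcal/mol and that of the 1,3-dioxolan-2-yl member -21.4 kcal/mol; the 1,3-dioxolan-2-yl member's reaction energy is the lower of the two, by 8.0 kcal/mol.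

The 3-pyridyl member has a reaction energy of -12.7 kcal/mol in the zero-point-corrected energy, the 1,3-dioxolan-2-yl member one of -20.0 kcal/mol; the two differ by 7.3 kcal/mol, with the 1,3-dioxolan-2-yl member the lower.

Subtracting the 3-pyridyl member's reaction energy from the 1,3-dioxolan-2-yl member's gives the energy of a formal exchange: the 1,3-dioxolan-2-yl member's reaction forwards, the 3-pyridyl member's backwards.

The 3-pyridyl member's reaction energy shifts by +0.7 kcal/mol between electronic energy and the zero-point-corrected energy; the 1,3-dioxolan-2-yl member's shifts by +1.4 kcal/mol; with its sign, the difference is -8.0 kcal/mol before and -7.3 kcal/mol after the change, 0.7 kcal/mol apart.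

For 271 pairs from 249 reactions of the class, this change of the kind of energy shifts a reaction energy by 1.5 kcal/mol and the difference within a pair by 0.2 kcal/mol, median sizes; in eight pairs out of ten the difference changes by at most 0.4 kcal/mol; a lower member can be named in electronic energy in 198 pairs: in the zero-point-corrected energy the same member is lower in 186, the other in none, and the call is too close in 12; that count includes this pair.

For a pair of the class that was not counted, take the difference as it stands in electronic energy and use that value in the zero-point-corrected energy: eight pairs out of ten stay within 0.4 kcal/mol; the ranking is kept in 186 of 198 ranked pairs; for a single reaction energy the median shift is 1.5 kcal/mol, two times the difference's 0.2 kcal/mol or more; whether the harmonic treatment is right in itself, these counts do not say.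

Held against that rule, this pair's difference changes by 0.7 kcal/mol, outside the rule's 0.4 kcal/mol; in electronic energy as in the zero-point-corrected energy, the lower reaction energy belongs to the 1,3-dioxolan-2-yl member.

How often such an estimate holds was counted on some computed cases of the class; for further cases it may hold less often.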